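`O=c1o[cH:2][cH:3][cH:4][c:9]1F.C[Si](C)(C)[C:6]#[CH:1]`

Which bonds get made and which get broken between C1, C2, C3, C4, C6 and C9? Read it off the structures: `O=c1o[cH:2][cH:3][cH:4][c:9]1F.C[Si](C)(C)[C:6]#[CH:1]>>C[Si](C)(C)[C:6]1=[CH:1][C@:9]2(F)C(=O)O[C@H:2]1[CH:3]=[CH:4]2`. As drawn, from left to right, this step is a Diels-Alder reaction of a 2-pyrone with an alkyne.

The pyrone is a six-membered ring of five carbons and one oxygen. Going round from the ring oxygen: C2, C3, C4, C9, then the carbonyl carbon, which closes back onto that oxygen. Written with localised double bonds, the ring has C3-C2 and C9-C4 as its two carbon-carbon double bonds, so the diene unit runs from C2 to C9. C2 bears a hydrogen and is joined to the ring oxygen. C3 and C4 each bear a hydrogen. C9 bears the fluorine and is joined to the carbonyl carbon. The alkyne is terminal: C1 bears a hydrogen, C6 bears the trimethylsilyl group, and a triple bond joins them.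

Two bonds form. C9-C1 joins the fluorine-bearing carbon to the hydrogen-bearing end of the alkyne, and C2-C6 joins the carbon next to the ring oxygen to the silyl-bearing end. Nothing breaks in this step as drawn. Four bonds change order instead: C4-C3 rises to a double bond, C9-C4 drops to a single bond, C3-C2 drops to a single bond, and C1-C6 drops from a triple to a double bond.

The product is a bicycle with C9 and C2 as bridgeheads. Three two-atom bridges link them: C1 and C6, C4 and C3, and the carbonyl carbon with the ring oxygen. C9 now bears the fluorine and three carbons, C2 a hydrogen, the ring oxygen and two carbons. C1 keeps its hydrogen and C6 its silyl group.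

B3LYP-D3(BJ)/def2-SVP for energies, geometries and harmonic frequencies alike, ideal gases at 298.15 K and 1 atm each; in this class two molecules meet at the saddle point, and barriers count from the separated molecules. A Gibbs free energy of activation adds to the electronic barrier the changes in zero-point energy, thermal enthalpy and, times minus the temperature, entropy. In electronic energy 14.9 kcal/mol, in free energy 28.0 kcal/mol: this reaction's correction comes to +13.1 kcal/mol. Two molecules become one unit at the saddle point, so free motion turns into vibration: the entropy term alone comes to +12.8 kcal/mol. 157 reactions counted for the class: a median correction of +13.5 kcal/mol, four in five between +12.4 kcal/mol and +14.8 kcal/mol; here it lies inside that range. What to try on a further reaction of the class: add 13.5 kcal/mol, allow a margin of 1.3 kcal/mol; at least four cases in five stayed inside that. For this reaction the sum is 28.4 kcal/mol, the computed barrier 28.0 kcal/mol: a gap of 0.4 kcal/mol, inside the margin.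

How often such an estimate holds was counted on some computed cases of the class; for further cases it may hold less often.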